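The forecaster had the structures, the bonds that change, the level, the medium and the question asked. It had no energy, no distance and no charge from the calculation.

The step as drawn is `CC(C)/[CH:1]=[S+:5]/[O-:2].CCC[CH:8]=[CH2:4]>>CCC[C@@H:8]1[C@@H:1](C(C)C)[S:5][O:2][CH2:4]1`. The step drawn here, read from left to right, is a 1,3-dipolar cycloaddition of a sulfine (a thiocarbonyl oxide) to an alkene. Partner A is `CC(C)/[CH:1]=[S+:5]/[O-:2]`, which bears C1, O2 and S5, and partner B is `[CH2:4]=[CH:8]CCC`, which bears C4 and C8.

Reading the drawing: C1 carries the isopropyl group and is double-bonded to S5. S5 holds the formal positive charge and O2 the formal negative one. In partner B, C8 carries the propyl chain and is double-bonded to the terminal carbon C4. Two bonds form, C1-C8 and O2-C4, and C1-S5 and C8-C4 each drop to a single bond. The product is a ring of five atoms: C1, C8, C4, O2 and S5. C1 and C8 are both stereocentres in the product as drawn, and C4 ends up as a ring methylene bonded to O2.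

Now the reasoning from the structures alone. The forecaster reasoned that a simple terminal alkene should offer no strong electronic activation. The forecaster judged that a sulfine would be a dipole of no special reactivity. The forecaster concluded that the intrinsic reactivity of the pair should be modest, and it inferred its barrier from that.

For the lengths, the forecaster argued that C1-C8 would join two alkyl-bearing centres, so that bond should be the longer of the pair at the transition state. The forecaster thought the oxygen end would be the more compact and more electron-rich terminus. It expected the terminal methylene to be the least hindered site, and it expected O2-C4 to be the shorter bond. The forecaster pictured the termini of the dipole as well separated, and it concluded that the transition state should be central.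

On to the calculation. It locates a saddle point with a single imaginary frequency of 424i cm-1, and along the path the bonds change in one stage. In that mode, C1-C8 makes up 53% of the stretching of the two forming bonds in the imaginary mode, and O2-C4 makes up 47% of the stretching of the two forming bonds in the imaginary mode.

Take the carbon-carbon closure: the optimised structure has a C1-C8 distance of 2.22 Å at the transition state. The forecast of 2.30 Å for C1-C8 was 0.08 Å too long, which counts as a hit. The carbon-oxygen closure shows an O2-C4 distance of 2.15 Å. The forecast of 2.08 Å for O2-C4 was 0.07 Å too short, which counts as a hit. For scale, the path ends on a C1-C8 distance of 1.55 Å at the product end of the path and an O2-C4 distance of 1.42 Å.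

By bond order is meant the Wiberg bond order in the IAO basis, by charge the IAO charge, at B3LYP-D3(BJ)/def2-SVP. How far have the bonds come? The saddle point carries C1-C8 with a bond order of 0.38 at the transition state and O2-C4 with a bond order of 0.34. Among the bonds the partners brought with them, the same structure has C1-S5 with a bond order of 1.31, C8-C4 with a bond order of 1.52 and S5-O2 with a bond order of 1.14. In terms of progress, C1-C8 has made 38% of its change in bond order, and O2-C4 has made 34% of its change in bond order. At the transition state, C1-C8 and O2-C4 are about equally far along. On average the two forming bonds stand at 36% of their change in bond order at the transition state. The blind forecast that the transition state would be central does not hold: the transition state is early.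

Next, the orbitals and the charge. Partner A has the HOMO of partner A at -6.7 eV at B3LYP-D3(BJ)/def2-SVP and the LUMO of partner A at -1.9 eV at B3LYP-D3(BJ)/def2-SVP. Partner B has the HOMO of partner B at -7.0 eV at B3LYP-D3(BJ)/def2-SVP and the LUMO of partner B at 0.4 eV at B3LYP-D3(BJ)/def2-SVP. The gap from the HOMO of partner B to the LUMO of partner A at B3LYP-D3(BJ)/def2-SVP, 5.1 eV, is smaller than the gap from the HOMO of partner A to the LUMO of partner B at B3LYP-D3(BJ)/def2-SVP, 7.0 eV. As for the flow of charge, partner B has given up 0.08 e of charge at the transition state, and partner A has taken up 0.08 e of charge at the transition state. On the alkene carbons, C4 goes from -0.31 e on C4 at the reactant end of the path to -0.20 e on C4 at the transition state, and C8 goes from -0.12 e on C8 at the reactant end of the path to -0.16 e on C8 at the transition state.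

Energies last. Barriers are counted from the separated molecules; unless something else is named they are given in electronic energy, in the gas phase, at ωB97M-V/def2-TZVP//B3LYP-D3(BJ)/def2-SVP. For the whole step the calculation has a reaction energy of -36.1 kcal/mol in electronic energy between the separate, relaxed molecules of the two sides at ωB97M-V/def2-TZVP//B3LYP-D3(BJ)/def2-SVP in the gas phase. Now the climb itself. Keeping the structures of the saddle point and of the minima on both sides as B3LYP-D3(BJ)/def2-SVP gave them, the barrier in electronic energy above the separated molecules in the gas phase is 11.0 kcal/mol at B3LYP-D3(BJ)/def2-SVP, 21.7 kcal/mol at M06-2X/def2-TZVP, 18.1 kcal/mol at PBE0-D3(BJ)/def2-TZVP, 15.8 kcal/mol at ωB97X-D/def2-SVP and 21.8 kcal/mol at ωB97M-V/def2-TZVP. The blind forecast of 21.0 kcal/mol for the barrier in electronic energy above the separated molecules at ωB97M-V/def2-TZVP//B3LYP-D3(BJ)/def2-SVP in the gas phase was 0.8 kcal/mol too low, which counts as a hit.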